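The forecaster thought of the four-membered ring before anything else. The step in question is `C[Si](C)(C)C[C@@H:6]1[C:9](C)=[C:3](C)[C:5]1=O>>C[Si](C)(C)C/[CH:6]=[C:9](\C)[C:3](C)=[C:5]=O`. As drawn, from left to right, this step is an electrocyclic ring opening of a cyclobutenone to a vinylketene.

What can be read from the drawing, with nothing computed? On the left, the ring is made of C3, C5, C6 and C9. C3 and C9 share a double bond and each carries a methyl group, C5 is the carbonyl carbon, and C6 bears a hydrogen and the trimethylsilylmethyl group. On the right, the ring is gone: C5-C6 breaks, C9-C6 rises to a double bond, C3-C9 drops to a single bond and C5-C3 rises to a double bond, which leaves C5 in the middle of the ketene unit. The drawing says what must change. It leaves three things unknown: how high the climb is, how long the breaking bond is at the transition state, and where on the path that transition state lies.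

The forecaster reasoned that opening the ring and gaining a conjugated vinylketene would pay for the step. It thought that the cost would lie in the partial loss of C5-C6 and of the full double-bond character of the carbonyl. The forecaster expected the carbonyl oxygen to accept electron density in the transition state. It argued that the silicon of the group on C6 could donate into the developing p orbital at C6. That donation should lower the barrier. The methyl groups on C3 and C9 should stabilize the developing diene-like system. From all this the forecaster inferred a figure for the barrier. The breaking bond should be stretched at the transition state yet still partly intact, with the ring partly twisted. The electrons should have reorganized about midway there, and the forecaster judged that the transition state would be central.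

Each of these claims needs a number, and the path itself comes before them. Is there one saddle point between the two ends, or a resting place along the way? The path has a single stage, and its saddle point carries a single imaginary frequency of 550i cm-1.

How high does that saddle point stand? An energy needs a stated scale. Barriers are counted from the reactant at its lowest located minimum; unless something else is named they are given in electronic energy, in the gas phase, at ωB97M-V/def2-TZVP//B3LYP-D3(BJ)/def2-SVP. For this ring opening the calculation gives a barrier in electronic energy above the reactant at its lowest located minimum at ωB97M-V/def2-TZVP//B3LYP-D3(BJ)/def2-SVP in the gas phase that comes to 29.6 kcal/mol. The blind forecast of 26.0 kcal/mol for the barrier in electronic energy above the reactant at its lowest located minimum at ωB97M-V/def2-TZVP//B3LYP-D3(BJ)/def2-SVP in the gas phase came out 3.6 kcal/mol too low.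

What of the two ends of the step, set against each other? Here the computed figure is a reaction energy of 4.5 kcal/mol in electronic energy between the separate, relaxed molecules of the two sides at ωB97M-V/def2-TZVP//B3LYP-D3(BJ)/def2-SVP in the gas phase. At this level the step is uphill, so the guess that opening the ring and gaining a conjugated vinylketene would pay for it does not hold.

Next comes the breaking bond itself, where a distance can be checked directly. The optimised structures have a C5-C6 distance of 1.56 Å at the reactant end of the path and a C5-C6 distance of 2.10 Å at the transition state. The forecast of 2.10 Å for C5-C6 came out exactly right, which counts as a hit.

A distance says where the atoms stand; how the electrons are shared needs a second measure. By bond order is meant the Wiberg bond order in the IAO basis, by charge the IAO charge, at B3LYP-D3(BJ)/def2-SVP. The saddle point has a bond order of 0.44 for C5-C6 at the transition state, and C5-C6 has made 55% of its change in bond order. And the neighbouring bonds, at that same point? The structure shows a bond order of 1.34 for C5-C3, a bond order of 1.30 for C9-C6 and a bond order of 1.35 for C3-C9.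

Where on the path, then, does the transition state lie? The blind forecast that the transition state would be central holds: the transition state is central.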